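Which bonds have to be made and broken in `C[C:8]#[N+:5][N-:2]/[C:3](C)=[N:4]/C(F)(F)F>>C[c:8]1[n:5][n:2][c:3](C)[n:4]1C(F)(F)F`? As drawn, from left to right, this step is a ring closure of an N-imidoyl nitrile imine to a 4H-1,2,4-triazole. You make one new bond, C8-N4, and you break none. What does the reactant look like? It is an open chain whose backbone runs C8, N5, N2, C3, N4. C8 carries a methyl group and is joined to N5 by a triple bond. N5 bears the formal positive charge, and N2 bears the formal negative charge. N2 is joined to C3 by a single bond. C3 carries a second methyl group and is joined to N4 by a double bond. N4 carries the trifluoromethyl group. The new bond therefore joins the two ends of that backbone. What happens to the bonds in between? As drawn, C8-N5 drops to a double bond, N2-C3 rises to a double bond, and C3-N4 drops to a single bond. What do you get? The product has a five-membered ring of two carbons and three nitrogens, and it carries no formal charges. The geometries are those optimised in the gas phase, and a solvent model enters by single-point energies on them; every barrier here is an electronic energy at B3LYP-D3(BJ)/def2-SVP; every barrier is taken from the reactant at its lowest located minimum. The barrier of this step is 4.9 kcal/mol in the gas phase, 6.8 kcal/mol in a conductor-like polarizable continuum model of acetonitrile, and the shift is +1.9 kcal/mol. Among the steps counted for the class, 44 in all, a median shift of +0.9 kcal/mol is found, and a span of +0.3 kcal/mol to +1.4 kcal/mol for eight of ten; this step is one of the counted; it lies above that span. With a further step of the class in view, its barrier in the gas phase plus 0.9 kcal/mol stands for the one in the conductor-like model of acetonitrile; the margin that goes with the estimate is 0.6 kcal/mol (so far does the span reach from its median); that margin is on the change of medium alone; the margin of this class is larger than half of its median shift (0.6 kcal/mol against 0.9 kcal/mol): in eight of ten counted steps the barrier shifts the same way, by +0.3 kcal/mol at one end and +1.4 kcal/mol at the other. This step's barrier by the rule is 4.9 kcal/mol plus 0.9 kcal/mol, which is 5.8 kcal/mol; the calculation in the conductor-like model of acetonitrile gives 6.8 kcal/mol, and that leaves 1.0 kcal/mol, outside the margin; had nothing been added, 1.9 kcal/mol would lie between the two.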